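The structures of `[CH:9]#[N+:1][O-:5].C[C@H](Br)[CH:2]=[O:6]>>C[C@H](Br)[C@@H:2]1[O:5][N:1]=[CH:9][O:6]1` show what sits at each reacting atom. In the first molecule, C9 bears one hydrogen and is joined by a triple bond to N1; N1 carries the formal positive charge and is bonded to O5, which carries the formal negative charge. In the second molecule, C2 is an aldehyde carbon: it bears one hydrogen, is doubly bonded to O6, and has as its remaining neighbour a stereocentre with a methyl group and a bromine atom. On the right of the arrow, C9 is joined to O6 and C2 to O5, so a five-membered ring of C2, O5, N1, C9 and O6 closes, and the stereocentre stands outside that ring. Two bonds form, C9-O6 and O5-C2. O6-C2 drops to a single bond. C9-N1 is drawn triple on the left and double on the right. The formal charges on N1 and O5 are absent on the right, where N1-O5 is drawn as a single bond within the ring.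

As drawn, from left to right, this step is a 1,3-dipolar cycloaddition of a nitrile oxide to a carbonyl group. At the saddle point, the reacting atoms form a ring of five atoms. That saddle point and the minima on both sides were optimised at B3LYP-D3(BJ)/def2-SVP, and each other level here is a single point on those geometries. How high is the barrier at the level of the geometry? What does each of the other levels do to it?

What follows is electronic energy at B3LYP-D3(BJ)/def2-SVP in the gas phase, with each barrier counted from the separated molecules, wherever nothing else is named. In electronic energy in the gas phase, the change from B3LYP-D3(BJ)/def2-SVP to ωB97X-D/def2-SVP//B3LYP-D3(BJ)/def2-SVP raises the barrier, counted from the separated molecules, by 3.5 kcal/mol. In electronic energy in the gas phase, the change from B3LYP-D3(BJ)/def2-SVP to ωB97X-D/def2-TZVP//B3LYP-D3(BJ)/def2-SVP raises the barrier, counted from the separated molecules, by 5.2 kcal/mol. With the shifts stated, the barriers themselves come next. With the saddle point and the minima on both sides kept as optimised at B3LYP-D3(BJ)/def2-SVP, the barrier in electronic energy above the separated molecules in the gas phase comes to 12.5 kcal/mol at B3LYP-D3(BJ)/def2-SVP, 16.0 kcal/mol at ωB97X-D/def2-SVP and 17.7 kcal/mol at ωB97X-D/def2-TZVP.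

How much energy separates the two sides of the drawing at these three levels? For `C[C@H](Br)[C@H]1OC=NO1` against the two starting molecules, the calculation has a reaction energy of -32.6 kcal/mol between the separate, relaxed molecules of the two sides, in electronic energy at B3LYP-D3(BJ)/def2-SVP in the gas phase. The next single point comes to a reaction energy of -37.6 kcal/mol between the separate, relaxed molecules of the two sides, in electronic energy at ωB97X-D/def2-SVP//B3LYP-D3(BJ)/def2-SVP in the gas phase. The remaining one stands at a reaction energy of -35.2 kcal/mol between the separate, relaxed molecules of the two sides, in electronic energy at ωB97X-D/def2-TZVP//B3LYP-D3(BJ)/def2-SVP in the gas phase.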